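Begin at the reactant end of the path, before any bond has started to change. You have the step as drawn: `Br/[CH:4]=[CH:8]/[CH2:6][B:3]1OCCO1>>Br[C@@H:4]([CH:8]=[CH2:6])[B:3]1OCCO1`. The step drawn here, read from left to right, is a 1,3-borotropic shift of an allylboron compound.

What do you see on the left? Read the reactant from its bromine end. C4 carries the bromine and one hydrogen, and a double bond joins it to C8. C8 carries one hydrogen, and a single bond joins it to C6. C6 is a methylene carbon with two hydrogens, and it holds the boron, B3. As drawn, the bromine and C6 stand trans across the double bond.

What else does the boron carry? Two oxygens, and they belong to a ring. That ring has five atoms: the boron, the two oxygens and the two methylene carbons that link them. The oxygens and those two ring carbons keep all their bonds on both sides of the arrow.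

Now look at the right-hand side. Where has the boron gone? B3 stands on C4. C4 carries the bromine, one hydrogen, B3 and C8, four different groups, and it is drawn as a stereocentre with one definite configuration. C8 keeps its one hydrogen, and C6 is now a methylene end with its two hydrogens and no boron on it. The two structures are isomers: the same atoms, joined differently.

Which bonds change between the two ends? Take them one at a time. The bond B3-C4 forms. The bond B3-C6 breaks. C6-C8 rises to a double bond. C8-C4 drops to a single bond. No hydrogen changes its carbon, and the bromine stands on C4 on both sides.

What does that do to the carbons at each end of the chain? C4 starts as an alkene carbon bearing bromine and ends as a saturated carbon bearing bromine and boron on the one atom. C6 starts as a saturated carbon bearing boron and ends as an alkene carbon.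

At B3LYP-D3(BJ)/def2-SVP in the gas phase: electronic energies, counted from the minimum at the reactant end of the path; a bond's progress is the share made of its change in Wiberg bond order between the path's two ends. This step's barrier is 44.8 kcal/mol and its reaction energy -0.4 kcal/mol. At the saddle point B3-C4 measures 1.83 Å (bond order 0.51) and B3-C6 measures 1.89 Å (bond order 0.46). On the mean the two forming and breaking bonds have come 53% of their way at the saddle point; the 135 steps of its class computed alike show a median of 54%, eight of ten between 49% and 59%: this step lies inside that span. These steps split at their median reaction energy, +4.5 kcal/mol: the less uphill half has its saddle points at a median of 52%, the other half at 54%: 2 points apart, the less uphill half the less far along, but step by step the tie is weak (a correlation of +0.49 between reaction energy and progress; under +0.50): in this class the two halves do not part clearly; this step is of the less uphill half. Its class beside two others computed alike, in the order of their median reaction energies; each gives that median and the median of how far the bonds have come at the saddle points: 95 steps of the kind a 1,5-electrocyclisation of a C-vinyl azomethine ylide: -40.9 kcal/mol, 31%; 118 steps of the kind a six-electron ring closure of a dienylketene to a cyclohexa-2,4-dienone: -28.6 kcal/mol, 27%; this step's own class, 135 steps: +4.5 kcal/mol, 54%. On a next step of this step's class allow for 5 points to either side of the class's median: eight of ten or more of its steps lie within that.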